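`C[C:10](c1c(F)c(F)c(F)c(F)c1F)=[CH2:1].C[C:2](=[O:3])[O:6][OH:8]>>C[C@:10]1(c2c(F)c(F)c(F)c(F)c2F)[CH2:1][O:8]1.C[C:2]([OH:3])=[O:6]`

`COC(OC)[C:10](C)=[CH2:1].C[C:2](=[O:3])[O:6][OH:8]>>COC(OC)[C@:10]1(C)[CH2:1][O:8]1.C[C:2]([OH:3])=[O:6]`

One class holds both reactions shown: taken from left to right as drawn, either one is an epoxidation of an alkene by a peracid (the Prilezhaev reaction).

Same in both: the peracid on the left-hand side, acetic acid on the right-hand side, and the named atoms whose bonds change. One description does for the pentafluorophenyl member and the dimethoxymethyl member. Left-hand side of each: an alkene, with C1 as its methylene end and C10 as its substituted end, plus the peracid, where C2 carries the carbonyl oxygen O3 and also O6, and O6 is joined to O8, which holds H8. Right-hand side of each: an epoxide and acetic acid. The epoxide has a three-membered ring.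

New on the right-hand side: C1-O8 and C10-O8, which place O8 between the two former alkene carbons, and H8-O3, which makes O3 the hydroxyl oxygen of the acid. Gone: O8-H8 and O8-O6. C1-C10 drops to a single bond. C2-O3 drops to a single bond, and O6-C2 rises to a double bond, giving acetic acid its carbonyl oxygen O6.

The one change is the group on C10. In the pentafluorophenyl member it is a benzene ring with five fluorines, bonded through its remaining ring carbon. In the dimethoxymethyl member it is a carbon carrying one hydrogen and two methoxy groups. On the left-hand side this group sits directly on C10, an alkene carbon and an atom whose bonds change. On the right-hand side it sits on C10 again, now a ring atom of the epoxide.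

The same structures, those optimised in the gas phase, are used in both media; which member has the lower, that is the more negative, reaction energy is said only for differences above 1.0 kcal/mol; a reaction energy is, for both members, the difference between the separate, relaxed molecules of the two sides, left-hand side subtracted from right-hand side; the four reaction energies are electronic energies, computed at B3LYP-D3(BJ)/def2-SVP.

In the gas phase the pentafluorophenyl member shows a reaction energy of -47.7 kcal/mol, the dimethoxymethyl member one of -49.3 kcal/mol: the dimethoxymethyl member is lower in reaction energy by 1.6 kcal/mol.

Taken in a conductor-like polarizable continuum model of acetonitrile, the reaction energy is -50.3 kcal/mol in the pentafluorophenyl member's case and -51.3 kcal/mol in the dimethoxymethyl member's; with a difference of 1.0 kcal/mol no lower member is named.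

Subtracting the pentafluorophenyl member's reaction energy from the dimethoxymethyl member's gives the energy of a formal exchange: the dimethoxymethyl member's reaction forwards, the pentafluorophenyl member's backwards.

Between the gas phase and the conductor-like model of acetonitrile the shifts in reaction energy are -2.6 kcal/mol for the pentafluorophenyl member, -2.0 kcal/mol for the dimethoxymethyl member; the difference between the two changes by 0.6 kcal/mol, from -1.6 kcal/mol to -1.0 kcal/mol.

For 570 pairs from 412 reactions of the class, this change of medium shifts a reaction energy by 2.7 kcal/mol and the difference within a pair by 0.3 kcal/mol, median sizes; in eight pairs out of ten the difference changes by at most 0.8 kcal/mol; a lower member is named in the gas phase in 314 pairs; in the conductor-like model of acetonitrile that member stays lower in 288, gives way in none, and the call is too close in 26; that count includes this pair.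

If a further pair from the class is to be judged, take the difference in the conductor-like model of acetonitrile to be its value in the gas phase: within 0.8 kcal/mol of that value eight times out of ten; the ranking is kept in 288 of 314 ranked pairs; one reaction energy alone shifts by 2.7 kcal/mol in the median, at least double the 0.3 kcal/mol of a difference; the counts compare one setting with the other and give no verdict on the continuum model.

Carried over unchanged, this pair's difference would be off by 0.6 kcal/mol, within the 0.8 kcal/mol allowed; in the gas phase the lower reaction energy belongs to the dimethoxymethyl member; in the conductor-like model of acetonitrile the call is too close.

How often such an estimate holds was counted on some computed cases of the class; for further cases it may hold less often.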